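`C[C:4](C)=[CH:5][CH2:2][O:6][S@@:8](=O)c1ccc([N+](=O)[O-])cc1`

The bond to be made is C4-S8 and the bond to be broken is C2-O6, in the reaction `C[C:4](C)=[CH:5][CH2:2][O:6][S@@:8](=O)c1ccc([N+](=O)[O-])cc1>>C[C:4](C)([CH:5]=[CH2:2])[S@:8](=O)(c1ccc([N+](=O)[O-])cc1)=[O:6]`. As drawn, from left to right, this step is a [2,3] rearrangement of an allyl sulfinate to an allyl sulfone. In the reactant, O6 links S8 to an allyl chain of three carbons. C2 is the methylene carbon of that chain, bonded to O6 and to C5. C5 bears one hydrogen and stands in a double bond to C4, and C4 bears two methyl groups and no hydrogen. S8 carries O6, a second, unlabelled oxygen joined by a double bond, and a benzene ring with a nitro group para to the sulfur; it is drawn as a stereocentre. The sulfur and the carbon that it has to reach are thus separated by O6, C2 and C5 along the chain. C4-S8 forms at the substituted end of the allyl unit, and C2-O6 breaks at its methylene end. C5-C2 rises to a double bond, C4-C5 drops to a single bond, and O6-S8 rises to a double bond. At the saddle point the reacting atoms form a ring of five atoms. What is new in the product is a quaternary C4, bearing two methyl groups, the sulfur and a terminal vinyl group, and a sulfone sulfur with two oxygens joined by double bonds. Both barriers are electronic energies in the gas phase, counted from the reactant at its lowest located minimum, on geometries from B3LYP-D3(BJ)/def2-SVP. The barrier of this step: 29.8 kcal/mol at B3LYP-D3(BJ)/def2-SVP; 31.1 kcal/mol at ωB97M-V/def2-TZVP; the move, +1.3 kcal/mol. The class's own record, 38 steps computed alike: a median move of +0.7 kcal/mol, eight of ten from -0.4 kcal/mol to +1.3 kcal/mol: this step lies at the upper edge of that span. Here the allowance outweighs the class's median move, +0.7 kcal/mol; for a next step of this class computed alike, add the class's median to its barrier at B3LYP-D3(BJ)/def2-SVP and allow 1.1 kcal/mol either way for the barrier at ωB97M-V/def2-TZVP: eight of ten or more of the counted steps lay inside. If nothing is added, this step's barrier at B3LYP-D3(BJ)/def2-SVP is 1.3 kcal/mol off the one at ωB97M-V/def2-TZVP; the class's median added gives a sum of 30.5 kcal/mol, 0.6 kcal/mol away: within the allowance. This step is itself among the 38 steps counted.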